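`COC[N:8]=[N+:7]=[N-:6].CN(C)[C:5]#[C:1]C`

Notes on this step, for later. On the azide, N8 carries a methoxymethyl group, N7 is the middle atom with a formal plus charge, and N6 is the free end with a formal minus charge. On the alkyne, C5 carries a dimethylamino group and C1 carries a methyl group. Drawn out, the step is `COC[N:8]=[N+:7]=[N-:6].CN(C)[C:5]#[C:1]C>>COC[n:8]1[n:7][n:6][c:5](N(C)C)[c:1]1C`.

The step drawn here, read from left to right, is a 1,3-dipolar cycloaddition of an azide to an alkyne.

Two bonds form, N8-C1 and N6-C5. The nitrogen with the methoxymethyl group joins the carbon with the methyl group, and the free end of the azide joins the carbon with the dimethylamino group. The product `COCn1nnc(N(C)C)c1C` has a five-membered ring, with the methyl and dimethylamino groups on neighbouring ring carbons.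

The saddle point and the minima on both sides were optimised at B3LYP-D3(BJ)/def2-SVP, and every other level here is a single point on those structures. Still open for me: how high is the barrier at the geometry's own level? What does each single point give? How large is the reaction energy at each level? And how far does each single-point barrier stand from the value at the geometry's own level?

The setting, unless another is named: electronic energy, B3LYP-D3(BJ)/def2-SVP, the gas phase, with a barrier measured from the complex of the two partners. For the optimised structures, the calculation finds a barrier of 24.4 kcal/mol at B3LYP-D3(BJ)/def2-SVP in the gas phase, in electronic energy, above the complex of the two partners.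

I take the single points by name: B3LYP/6-31G(d), then PBE0-D3(BJ)/def2-SVP, then ωB97X-D/6-311+G(d,p). The calculation assigns the first of these a barrier of 24.3 kcal/mol at B3LYP/6-31G(d)//B3LYP-D3(BJ)/def2-SVP in the gas phase, in electronic energy, above the complex of the two partners. The second single point yields a barrier of 24.3 kcal/mol at PBE0-D3(BJ)/def2-SVP//B3LYP-D3(BJ)/def2-SVP in the gas phase, in electronic energy, above the complex of the two partners. Computed for the third is a barrier of 28.3 kcal/mol at ωB97X-D/6-311+G(d,p)//B3LYP-D3(BJ)/def2-SVP in the gas phase, in electronic energy, above the complex of the two partners.

Next question: how large is the reaction energy? The optimised minima have a -65.6 kcal/mol reaction energy at B3LYP-D3(BJ)/def2-SVP in the gas phase, in electronic energy, between the minima at the two ends of the path. The first single point yields a -65.1 kcal/mol reaction energy at B3LYP/6-31G(d)//B3LYP-D3(BJ)/def2-SVP in the gas phase, in electronic energy, between the minima at the two ends of the path. The second brings a -75.1 kcal/mol reaction energy at PBE0-D3(BJ)/def2-SVP//B3LYP-D3(BJ)/def2-SVP in the gas phase, in electronic energy, between the minima at the two ends of the path. The third brings a -69.5 kcal/mol reaction energy at ωB97X-D/6-311+G(d,p)//B3LYP-D3(BJ)/def2-SVP in the gas phase, in electronic energy, between the minima at the two ends of the path.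

Back to the barrier, for the distance of each single point from the geometry's own level, in the same order. Start with the first: from B3LYP-D3(BJ)/def2-SVP to B3LYP/6-31G(d)//B3LYP-D3(BJ)/def2-SVP the barrier, counted from the complex of the two partners, moves by 0.1 kcal/mol: the two values count as about the same; both barriers are in electronic energy in the gas phase. For the second, from B3LYP-D3(BJ)/def2-SVP to PBE0-D3(BJ)/def2-SVP//B3LYP-D3(BJ)/def2-SVP the barrier, counted from the complex of the two partners, moves by 0.1 kcal/mol: the two values count as about the same; both barriers are in electronic energy in the gas phase. And for the third, from B3LYP-D3(BJ)/def2-SVP to ωB97X-D/6-311+G(d,p)//B3LYP-D3(BJ)/def2-SVP the barrier, counted from the complex of the two partners, rises by 3.9 kcal/mol; both barriers are in electronic energy in the gas phase.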